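On seeing `C1N(CCN1c1ccc(cc1)Cl)C[N:7]1CCN(c2ccc(cc2)Cl)C1.[CH3:5][Br:6]>>Clc1ccc(N2CCN(C[N@@+:7]3([CH3:5])CCN(c4ccc(Cl)cc4)C3)C2)cc1.[Br-:6]`, the forecaster thought that pulling charges apart would be costly here. In kind, the step is a displacement of halide from an alkyl halide by a tertiary amine. On the right of the arrow N7 bears a positive charge and carries C5 as its fourth substituent, and bromine stands alone as bromide. The bond N7-C5 forms and the bond C5-Br6 breaks.

The forecaster reasoned that N7 would attack the methyl carbon C5 from behind, and that the transition state should be late and strongly polarised. The forecaster judged the lone pair of N7 to be fairly accessible in its tied-back five-membered ring. It reasoned that the two methylene carbons linking N7 to further nitrogens would reduce its basicity somewhat. The forecaster expected the large molecule to spread the growing positive charge. It also expected the aryl amine nitrogens and the chloroaryl rings to stabilise the dipole. The forecaster reasoned that the open methyl carbon and bromide as a good leaving group would help to keep the barrier down. It judged that the barrier would sit close to that of a simple trialkylamine or a little above it. For the geometry, the forecaster expected a late transition state to have the carbon-bromine bond stretched well beyond its normal length. It expected the forming N7-C5 bond to be fairly short by then.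

A neural network potential named OrbMol v2 supplied the structures and energies. Gas-phase electronic energy is meant, counted from the separated molecules, save where noted. The climb comes out as a barrier of 24.3 kcal/mol. The blind guess of 16.0 kcal/mol for the barrier was 8.3 kcal/mol too low. The path began from one starting conformer.

Now the structure at the top of that climb. GFN2-xTB gave the Wiberg bond orders and the charges. The two bonds in play appear as N7-C5 with a bond order of 0.37 in the transition structure and C5-Br6 with a bond order of 0.58. Around the methyl carbon the calculation shows an angle N7-C5-Br6 of 179° at the transition state.

How long are the two bonds? The bromomethane has C5-Br6 at 1.94 Å at the reactant end, and the optimised structure shows C5-Br6 of length 2.45 Å in the transition structure. The guess of 2.47 Å for C5-Br6 came out 0.02 Å too long. Turning to the bond to nitrogen, the product has N7-C5 at 1.49 Å at the path's product end, set beside N7-C5 at 1.94 Å at the transition state. The forecast of 2.03 Å for N7-C5 proved 0.09 Å too long. The potential aims to copy ωB97M-V with def2-TZVPD.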